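I start with the drawing. The diene `[CH2:2]=[CH:7]/[CH:3]=[CH:6]/Cl` carries chlorine on C6 and ends in a bare methylene at C2. One dienophile is `O=C/[CH:1]=[CH:8]/C(F)(F)F`, the other `O=C/[CH:1]=[CH:8]/c1ccco1`. Both have the aldehyde group on C1. The varied group stands on C8: trifluoromethyl in one member, 2-furyl in the other.

Now I fix the bookkeeping. C2-C8 forms. C6-C1 forms. C3-C6 and C2-C7 drop to single bonds, C1-C8 drops to a single bond, and C3-C7 rises to a double bond. The reacting atoms make a ring of six atoms at the transition state, which in both members is exo and has the aldehyde group s-cis to C1-C8. I note the key point: the change sits directly on C8, an atom that takes a new bond.

What would that group do? The forecaster reasoned that the trifluoromethyl group would pull density out of C1-C8. It reasoned that this pull would add to that of the aldehyde group. The forecaster expected the 2-furyl group to push density into the same bond. It thought the conjugation of the furyl ring would be partly lost at the transition state. The forecaster concluded that the trifluoromethyl member would have the lower barrier and guessed a size for the gap.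

I set the terms for the energies: the level is ωB97M-V/def2-TZVP//B3LYP-D3(BJ)/def2-SVP in the gas phase and the energies are given in electronic energy, unless something else is named; a barrier is counted from the separated molecules. On the ordering of the two members, the blind forecast that the trifluoromethyl member would have the lower barrier holds: the barrier in electronic energy above the separated molecules at ωB97M-V/def2-TZVP//B3LYP-D3(BJ)/def2-SVP in the gas phase for the 2-furyl member, 18.8 kcal/mol, is higher than that for the trifluoromethyl member, 14.0 kcal/mol. The blind forecast of 2.5 kcal/mol for the gap by which the trifluoromethyl member would lie below the other, both barriers taken in electronic energy above the separated molecules at ωB97M-V/def2-TZVP//B3LYP-D3(BJ)/def2-SVP in the gas phase, came out 2.3 kcal/mol too small. Going from one group to the other on C8, the barrier in electronic energy above the separated molecules at ωB97M-V/def2-TZVP//B3LYP-D3(BJ)/def2-SVP in the gas phase of the 2-furyl member lies 4.8 kcal/mol above that of the trifluoromethyl member.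

Now I step inside the two transition states. By bond order is meant the Wiberg bond order in the IAO basis, by charge the IAO charge, at B3LYP-D3(BJ)/def2-SVP. The varied group stands on C8. The bond to ask about next is C2-C8. At the transition state of the trifluoromethyl member, C2-C8 is further along than C6-C1. How far have the forming bonds come in each member? The mean share of their change in bond order that the two forming bonds have made at the transition state of the 2-furyl member, 39%, is larger than that at the transition state of the trifluoromethyl member, 33%. I place both members on the path: the transition state is early in both members. How evenly do the two bonds change? The synchronicity at the transition state of the 2-furyl member, 0.85, is larger than that at the transition state of the trifluoromethyl member, 0.67.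

Next I look at the atom that carries the change. The charge on C8 at the transition state of the trifluoromethyl member, -0.15 e, is more negative than that at the transition state of the 2-furyl member, -0.11 e. I move on to the other reacting carbons: the two members are about the same in the charge on C2, the charge on C6 and the charge on C1, all at the transition state.

Where does the step end? The reaction energy in electronic energy between the separate, relaxed molecules of the two sides at ωB97M-V/def2-TZVP//B3LYP-D3(BJ)/def2-SVP in the gas phase for the 2-furyl member, -39.9 kcal/mol, is higher than that for the trifluoromethyl member, -48.0 kcal/mol. I close with the pair of barriers at the geometry's own level: the barrier in electronic energy above the separated molecules at B3LYP-D3(BJ)/def2-SVP in the gas phase for the trifluoromethyl member, 5.7 kcal/mol, is lower than that for the 2-furyl member, 12.8 kcal/mol.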